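`[N-:8]=[N+:6]=[O:4].C[C:5]#[C:3]c1cccc(F)c1`

What has to be made and broken among O4, N6, N8, C3 and C5 in `[N-:8]=[N+:6]=[O:4].C[C:5]#[C:3]c1cccc(F)c1>>C[c:5]1[o:4][n:6][n:8][c:3]1-c1cccc(F)c1`? The step drawn here, read from left to right, is a 1,3-dipolar cycloaddition of nitrous oxide to an alkyne.

Which bonds are new on the product side? O4-C5 forms, joining the oxygen end of nitrous oxide to one alkyne carbon. N8-C3 forms, joining the terminal nitrogen to the other alkyne carbon. No bond breaks outright, and no atom leaves its partner.

What are the two molecules on the left? Nitrous oxide is a chain of three atoms, N8, N6 and O4, with N6 in the middle and a double bond to each neighbour. N6 bears a formal positive charge and N8 a formal negative one. In the alkyne, C5 and C3 share the triple bond. C5 carries a methyl group, and C3 carries a phenyl ring with fluorine at the meta position.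

What stands on the right? There is one molecule, with no formal charges. It holds a five-membered ring of one oxygen, two nitrogens and two carbons. The ring runs O4, N6, N8, C3, C5 and back to O4.

What becomes of the old multiple bonds? O4-N6 drops to a single bond. C5-C3 drops from a triple to a double bond.

By reaction energy is meant the difference between the separate, relaxed molecules of the two sides; electronic energies in the gas phase are used throughout; the two levels differ in how the energy is computed, not in the structures: the geometries are those of B3LYP-D3(BJ)/def2-SVP. The reaction energy of this step is -41.7 kcal/mol at M06-2X/def2-TZVP, -45.4 kcal/mol at ωB97M-V/def2-TZVP: the reaction energy shifts by -3.7 kcal/mol. Among the 56 steps counted for this class, the median shift is -3.4 kcal/mol, with eight of ten between -3.9 kcal/mol and -3.1 kcal/mol; among those counted, this step lies inside that span. For a further step of this class, take 3.4 kcal/mol off its reaction energy at M06-2X/def2-TZVP to estimate the one at ωB97M-V/def2-TZVP, with a margin of 0.5 kcal/mol, that span's farthest reach from its median; it is the shift's spread that the margin measures: how near either level comes to the true value is another matter. For this step the rule yields -41.7 kcal/mol less 3.4 kcal/mol, that is -45.1 kcal/mol; at ωB97M-V/def2-TZVP the calculation gives -45.4 kcal/mol; the two values lie 0.3 kcal/mol apart, inside the margin.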